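Let us begin with what the drawing gives us. The dipole is `C[N+:3](=[CH2:2])[N-:8]C(=O)C(F)(F)F`: N3 carries a methyl group and the methylene end C2, and N8 carries a trifluoroacetyl group. Both members share it. The alkene is what we vary: `CNC(=O)[CH:5]=[CH2:7]` has a methylcarbamoyl group on C5, and `C1CC1[CH:5]=[CH2:7]` has a cyclopropyl group on C5. For the methylcarbamoyl member the whole step is drawn as `C[N+:3](=[CH2:2])[N-:8]C(=O)C(F)(F)F.CNC(=O)[CH:5]=[CH2:7]>>CNC(=O)[C@H:5]1[N:8](C(=O)C(F)(F)F)[N:3](C)[CH2:2][CH2:7]1`. Two bonds form in each member, C2-C7 and N8-C5. So the one group we vary sits directly on an atom that gains a bond.

What might that group do? The forecaster reasoned that the carbonyl of the methylcarbamoyl group would lower the empty orbital of the alkene. It expected charge developing at C5 to spread into that carbonyl. The forecaster thought the cyclopropyl ring would offer no such acceptor and would leave that orbital high. The forecaster expected the methylcarbamoyl member to have the lower barrier, and it also guessed the size of the gap.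

What follows is electronic energy at ωB97M-V/def2-TZVP on geometries from B3LYP-D3(BJ)/def2-SVP in the gas phase, with each barrier counted from the separated molecules, wherever nothing else is named. On the direction of the effect, the blind forecast that the methylcarbamoyl member would have the lower barrier holds: the barrier in electronic energy above the separated molecules at ωB97M-V/def2-TZVP//B3LYP-D3(BJ)/def2-SVP in the gas phase for the cyclopropyl member, 8.2 kcal/mol, is higher than that for the methylcarbamoyl member, 5.2 kcal/mol. The blind forecast of 3.0 kcal/mol for the gap by which the methylcarbamoyl member would lie below the other, both barriers taken in electronic energy above the separated molecules at ωB97M-V/def2-TZVP//B3LYP-D3(BJ)/def2-SVP in the gas phase, came out exactly right, which counts as a hit. Across the pair, the barrier in electronic energy above the separated molecules at ωB97M-V/def2-TZVP//B3LYP-D3(BJ)/def2-SVP in the gas phase of the methylcarbamoyl member lies 3.0 kcal/mol below that of the cyclopropyl member.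

Now we go to the transition states. Bond orders are Wiberg bond orders in the IAO basis, at B3LYP-D3(BJ)/def2-SVP. In the calculation, the transition state is early in both members. We take up N8-C5 to begin with, the bond that closes at the carbon bearing the varied group. The two members are about the same in the mean share of their change in bond order that the two forming bonds have made, the share of its change in bond order that N8-C5 has made and the synchronicity, all at the transition state. Then we turn to C2-C7, the bond that closes at the other alkene carbon. For this bond, the share of its change in bond order that C2-C7 has made at the transition state of the methylcarbamoyl member, 44%, is larger than that at the transition state of the cyclopropyl member, 38%.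

Within each member, which of the two bonds has come further? We find that C2-C7 is further along than N8-C5 at the transition state of the cyclopropyl member, and at the transition state of the methylcarbamoyl member, N8-C5 is less advanced than C2-C7.

Where does each path end? At the products, the reaction energy in electronic energy between the separate, relaxed molecules of the two sides at ωB97M-V/def2-TZVP//B3LYP-D3(BJ)/def2-SVP in the gas phase for the cyclopropyl member, -45.9 kcal/mol, is higher than that for the methylcarbamoyl member, -51.4 kcal/mol. We close on a second pair of barriers, where the barrier in electronic energy above the separated molecules at B3LYP-D3(BJ)/def2-SVP in the gas phase for the cyclopropyl member, 1.5 kcal/mol, is higher than that for the methylcarbamoyl member, -3.0 kcal/mol.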